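`CC(C)(C)[N+:8]([B-:4](Cl)(Cl)[CH2:7][CH:9]=[CH2:1])=[CH2:3]`

What does exchanging the tert-butyl group on N8 for a cyanomethyl group do to the barrier of this boron-to-carbon allyl transfer, and what goes with that exchange at the transition state?

The tert-butyl member reacts as `CC(C)(C)[N+:8]([B-:4](Cl)(Cl)[CH2:7][CH:9]=[CH2:1])=[CH2:3]>>CC(C)(C)[N:8]([B:4](Cl)Cl)[CH2:3][CH2:1][CH:9]=[CH2:7]`. The cyanomethyl member starts from `[CH2:1]=[CH:9][CH2:7][B-:4](Cl)(Cl)[N+:8](=[CH2:3])CC#N`, the same skeleton with the other group on N8. In each reactant N8 carries a formal positive charge and a double bond to the methylene carbon C3, while B4 carries a formal negative charge, two chlorines and the allyl chain C7, C9, C1. In the product C1-C3 is a new bond and C7-B4 is lost. Along the chain, C1-C9 drops to a single bond and C9-C7 rises to a double bond, and N8-C3 drops to a single bond as well. The atoms C1, C9, C7, B4, N8 and C3 make up the ring of six atoms in which all this happens.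

The varied group stands on N8, outside that ring. N8 is next to C3, which gains a bond, and next to B4, which loses one. Two questions are open. How high is the barrier in each member? And how do C1-C3 and C7-B4 compare between the members at the transition state?

The setting, unless another is named: electronic energy, ωB97M-V/def2-TZVP//B3LYP-D3(BJ)/def2-SVP, the gas phase, with a barrier measured from the reactant at its lowest located minimum. The calculation finds that going from the tert-butyl member to the cyanomethyl member lowers the barrier in electronic energy above the reactant at its lowest located minimum at ωB97M-V/def2-TZVP//B3LYP-D3(BJ)/def2-SVP in the gas phase by 3.6 kcal/mol, from 10.5 kcal/mol to 6.9 kcal/mol.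

Now the saddle points. Charges are IAO charges and bond orders are Wiberg bond orders in the IAO basis, at B3LYP-D3(BJ)/def2-SVP. Computed for this pair, the transition state is early in both members. The group on N8 stands next to C3, and the bond to look at there is the forming bond C1-C3. In the optimised structures, C1-C3 at the transition state of the cyanomethyl member, 2.13 Å, is longer than that bond at the transition state of the tert-butyl member, 1.99 Å. B4 is the other neighbour of N8, and its bond in question is the breaking bond C7-B4. In those structures, C7-B4 at the transition state of the tert-butyl member, 1.80 Å, is longer than that bond at the transition state of the cyanomethyl member, 1.74 Å.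

Which of the two bonds has come further within each member? The computed progress has it that at the transition state of the tert-butyl member, C1-C3 is further along than C7-B4, and C1-C3 is further along than C7-B4 at the transition state of the cyanomethyl member. What of the charges on the reacting atoms? At the saddle points, the two members are about the same in the charge on C1, the charge on C7, the charge on B4 and the charge on C3, all at the transition state.

Where does each step end? In the calculation, the reaction energy in electronic energy between the reactant and the product, each at its lowest located minimum at ωB97M-V/def2-TZVP//B3LYP-D3(BJ)/def2-SVP in the gas phase for the cyanomethyl member, -23.3 kcal/mol, is lower than that for the tert-butyl member, -17.4 kcal/mol.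

How far does the difference between the members hang on the method? Here the computed result is that the barrier in electronic energy above the reactant at its lowest located minimum at B3LYP-D3(BJ)/def2-SVP in the gas phase for the tert-butyl member, 7.9 kcal/mol, is higher than that for the cyanomethyl member, 2.9 kcal/mol.

And how does the C1-C3 distance at the transition state go with the barrier in this pair?

In this pair the lower barrier in electronic energy above the reactant at its lowest located minimum at ωB97M-V/def2-TZVP//B3LYP-D3(BJ)/def2-SVP in the gas phase goes with the longer C1-C3 distance at the transition state.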